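`CC(=O)OC[C:1]1=[CH:7][C@H:4](C)[S:3](=O)(=O)[CH2:5]1>>CC(=O)OC[C:1](/[CH:7]=[CH:4]/C)=[CH2:5].O=[S:3]=O`

`C[C@@H:4]1[CH:7]=[C:1](C(F)(F)F)[CH2:5][S:3]1(=O)=O>>C/[CH:4]=[CH:7]/[C:1](C(F)(F)F)=[CH2:5].O=[S:3]=O`

Read from left to right, both reactions drawn here are of one class: each is a cheletropic loss of sulfur dioxide from a 3-sulfolene to a diene.

The single change between the two structures is the group on C1: an acetoxymethyl group in the acetoxymethyl member, a trifluoromethyl group in the trifluoromethyl member. In the first, the carbon attached to C1 is a methylene carbon bonded to the oxygen of an acetate ester; in the second, it carries three fluorine atoms. Each reactant is a five-membered cyclic sulfone. Its ring runs through C1, C7, C4, S3 and C5, with a double bond between C7 and C1. S3 carries two oxygen atoms, C4 carries a methyl group and one hydrogen, and C5 is a methylene carbon. In both members, C4-S3 and C5-S3 break in the same step. C4-C7 rises to a double bond, C1-C5 rises to a double bond, and C7-C1 drops to a single bond. The changed group stands on C1, an atom that keeps its three neighbours and is bonded to C5, one of the two carbons that lose their bond to S3. The products are sulfur dioxide, which holds S3 and its two oxygen atoms, and an open-chain diene with a methylene end at C5, the changed group on C1 and a trans C4-C7 double bond, with the methyl group on C4.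

Each structure is optimised at B3LYP-D3(BJ)/def2-SVP, and the harmonic frequencies are computed on it at the same level; for either member a barrier is the height above the reactant at its lowest located minimum; a gap is called only where it is larger than 1.0 kcal/mol; the level and the medium stay the same throughout: B3LYP-D3(BJ)/def2-SVP, in the gas phase; for the free energies every molecule counts as an ideal gas at 1 atm and 298.15 K.

In electronic energy the barrier is 16.2 kcal/mol for the acetoxymethyl member and 20.1 kcal/mol for the trifluoromethyl member: the two lie 3.9 kcal/mol apart, and the acetoxymethyl member has the lower barrier.

For the acetoxymethyl member the barrier in free energy is 15.0 kcal/mol, for the trifluoromethyl member it is 16.5 kcal/mol; the gap is 1.5 kcal/mol, and the lower barrier is the acetoxymethyl member's.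

Going from electronic energy to free energy, the barrier of the acetoxymethyl member moves by -1.2 kcal/mol, that of the trifluoromethyl member by -3.6 kcal/mol; taken as the trifluoromethyl member's barrier less the acetoxymethyl member's, the gap is +3.9 kcal/mol in electronic energy and +1.5 kcal/mol in free energy, a move of 2.4 kcal/mol.

Across 397 counted pairs of 293 reactions in this class, a barrier's move has a median size of 2.5 kcal/mol, a gap's move one of 0.4 kcal/mol, and eight of ten gaps move by no more than 1.2 kcal/mol; the order that is called in electronic energy, in 225 pairs, stands in free energy in 179, is turned round in none and is too close to call in 46; the count holds this pair too.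

Where a further pair of the class comes in, the estimate of the gap in free energy is the gap in electronic energy, to within 1.2 kcal/mol in eight cases of ten; the barriers themselves move at least twice as far: 2.5 kcal/mol in the median against 0.4 kcal/mol; how true the harmonic treatment is lies outside these numbers.

This pair's own move of the gap, 2.4 kcal/mol, lies beyond the 1.2 kcal/mol of eight in ten; the order of the two holds, with the acetoxymethyl member the lower in electronic energy as in free energy.

How often such an estimate holds was counted on some computed cases of the class; for further cases it may hold less often.

Outside that comparison, on the same geometries, the more reliable ωB97M-V/def2-TZVP gives electronic barriers of 30.7 kcal/mol for the acetoxymethyl member and 33.3 kcal/mol for the trifluoromethyl member. In free energy, by the same corrections as above, they become 29.5 kcal/mol for the acetoxymethyl member and 29.7 kcal/mol for the trifluoromethyl member, so there the two barriers are too close to rank.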